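Question: for the step `O=S(=O)(c1ccccc1)[N:3]=[N+:7]=[N-:6].N#CC[CH:1]=[CH2:4]>>N#CC[C@H:1]1[N:3](S(=O)(=O)c2ccccc2)[N:7]=[N:6][CH2:4]1`, how high is the barrier, how long are the two forming bonds at the transition state, and where along the path does that transition state stand?

The forecaster reasoned that the sulfonyl group would draw electron density out of the three-nitrogen chain and make it an electrophilic dipole. The step drawn here, read from left to right, is a 1,3-dipolar cycloaddition of an azide to an alkene. Partner A is `[N-:6]=[N+:7]=[N:3]S(=O)(=O)c1ccccc1`, which bears N3, N6 and N7, and partner B is `[CH2:4]=[CH:1]CC#N`, which bears C1 and C4. In partner A the chain runs from N3, which carries the phenylsulfonyl group, through N7 to the terminal N6. In partner B, C1 carries the cyanomethyl group and C4 is the terminal methylene end. Two bonds form, N3-C1 and N6-C4, while N3-N7 and C1-C4 drop to single bonds. The drawn product is a ring of five atoms: C1, N3, N7, N6 and C4, with a double bond between N7 and N6 and the phenylsulfonyl group still on N3.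

The forecaster thought the cyano group too distant to pull strongly on the double bond of partner B. The forecaster judged that alkene to be essentially unactivated. The forecaster expected a moderately large orbital gap between the partners, and it reasoned that this gap would decide the height of the barrier. With N6 the electrophilic end of the dipole, C4 should act as the nucleophilic end of the alkene. The forecaster pictured both new bonds forming in one concerted step. The forecaster expected noticeably asynchronous bonding at the transition state. It reasoned that N6-C4 would carry the main electronic interaction and should be the shorter of the two forming bonds. It thought that N3-C1 would stay the longer one, slowed by the sulfonyl group on N3 and by the substituted carbon C1. The alkene should be only partly pyramidalized at that point. The forecaster concluded that the bonding would already be significant and the transition state central.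

The path has a single stage. How far apart do the reacting atoms stand at the transition state? The optimised structure has an N3-C1 distance of 2.16 Å at the transition state. The forecast of 2.30 Å for N3-C1 was 0.14 Å too long, which counts as a hit. For the bond from N6 to C4 the same structure shows an N6-C4 distance of 2.09 Å. The forecast of 2.10 Å for N6-C4 was 0.01 Å too long, which counts as a hit. N6-C4 at the transition state, 2.09 Å, is shorter than N3-C1, 2.16 Å. The finished ring has an N3-C1 distance of 1.47 Å at the product end of the path and an N6-C4 distance of 1.48 Å.

How much of each bond exists at that point? As to the scale, by bond order is meant the Wiberg bond order in the IAO basis, by charge the IAO charge, at B3LYP-D3(BJ)/def2-SVP. The forming bonds appear as N3-C1 with a bond order of 0.30 at the transition state and N6-C4 with a bond order of 0.40. Inside the partners the structure keeps N3-N7 with a bond order of 1.37, C1-C4 with a bond order of 1.54 and N6-N7 with a bond order of 2.10. On the path from one end to the other, N3-C1 stands at 31% of its change in bond order, and N6-C4 stands at 40% of its change in bond order. On average the two forming bonds stand at 36% of their change in bond order, and the structure has a synchronicity of 0.88 at the transition state. The blind forecast that the transition state would be central does not hold: the transition state is early.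

How much charge has moved between the partners at this point? Partner A has taken up 0.11 e of charge at the transition state, and partner B has given up 0.11 e of charge at the transition state. Which pairing of frontier orbitals lies closer in energy? The gap from the HOMO of partner A to the LUMO of partner B at B3LYP-D3(BJ)/def2-SVP, 7.6 eV, is larger than the gap from the HOMO of partner B to the LUMO of partner A at B3LYP-D3(BJ)/def2-SVP, 5.5 eV.

Energies come next, and what follows is electronic energy at ωB97M-V/def2-TZVP on geometries from B3LYP-D3(BJ)/def2-SVP in the gas phase wherever nothing else is named, with each barrier counted from the complex of the two partners. What does it cost to bring the partners to this shape? The electronic distortion energy of partner B at B3LYP-D3(BJ)/def2-SVP in the gas phase, 7.4 kcal/mol, is smaller than that of partner A, 26.4 kcal/mol. Set against that cost stands an electronic interaction energy of -24.1 kcal/mol between the two distorted partners at the transition state at B3LYP-D3(BJ)/def2-SVP in the gas phase. Over the whole step the calculation arrives at a reaction energy in electronic energy between the minima at the two ends of the path at ωB97M-V/def2-TZVP//B3LYP-D3(BJ)/def2-SVP in the gas phase that comes to -23.3 kcal/mol.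

The last question is the height of the climb. With the saddle point and the minima on both sides kept as optimised at B3LYP-D3(BJ)/def2-SVP, the barrier in electronic energy above the complex of the two partners in the gas phase comes to 20.0 kcal/mol at B3LYP-D3(BJ)/def2-SVP, 21.9 kcal/mol at B3LYP-D3(BJ)/def2-TZVP, 21.0 kcal/mol at PBE0-D3(BJ)/def2-TZVP, 25.7 kcal/mol at ωB97X-D/def2-TZVP and 24.7 kcal/mol at ωB97M-V/def2-TZVP. The blind forecast of 24.0 kcal/mol for the barrier in electronic energy above the complex of the two partners at ωB97M-V/def2-TZVP//B3LYP-D3(BJ)/def2-SVP in the gas phase was 0.7 kcal/mol too low, which counts as a hit.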